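Look at the step as drawn, `COC/[N:4]=[CH:6]/[O:5][c:8]1ccccc1>>COC[N:4]([CH:6]=[O:5])[c:8]1ccccc1`. C8-N4 forms and C8-O5 breaks, so the phenyl ring passes from O5 to N4. C6-N4 drops to a single bond, and O5-C6 rises to a double bond. The methoxymethyl group stays on N4 throughout.

As drawn, from left to right, this step is a Chapman rearrangement.

What do you want to know next? The height of the saddle point between the two ends. But which height? One saddle point can be quoted as several numbers, all of them correct, so what does each number count, and how far apart do the numbers lie?

Before any energy, fix the terms: the level is ωB97M-V/def2-TZVP//B3LYP-D3(BJ)/def2-SVP in the gas phase and the energies are given in electronic energy, unless something else is named; a barrier is counted from the reactant at its lowest located minimum. On those terms the climb comes to a 44.4 kcal/mol barrier above the reactant at its lowest located minimum, in electronic energy at ωB97M-V/def2-TZVP//B3LYP-D3(BJ)/def2-SVP in the gas phase.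

Now walk through the kinds of energy, starting from that bare electronic value. What happens with zero-point energy? With it you have a 42.8 kcal/mol barrier above the reactant at its lowest located minimum, in electronic energy with zero-point energy at ωB97M-V/def2-TZVP//B3LYP-D3(BJ)/def2-SVP in the gas phase. And enthalpy? There you read a 42.6 kcal/mol barrier above the reactant at its lowest located minimum, in enthalpy at ωB97M-V/def2-TZVP//B3LYP-D3(BJ)/def2-SVP in the gas phase. Next comes free energy, where the step shows a 43.5 kcal/mol barrier above the reactant at its lowest located minimum, in free energy (harmonic, 1 atm) at ωB97M-V/def2-TZVP//B3LYP-D3(BJ)/def2-SVP in the gas phase. Change the standard state and you read a 43.5 kcal/mol barrier above the reactant at its lowest located minimum, in free energy (harmonic, 1 M) at ωB97M-V/def2-TZVP//B3LYP-D3(BJ)/def2-SVP in the gas phase.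

What about the soft vibrations? The treatment of low modes after Grimme gives each vibration an entropy between that of a harmonic oscillator and that of a free rotor, closer to the rotor the softer the vibration, while zero-point energy and enthalpy stay harmonic. Treated that way, the step has a 43.1 kcal/mol barrier above the reactant at its lowest located minimum, in free energy (low modes after Grimme, 1 atm) at ωB97M-V/def2-TZVP//B3LYP-D3(BJ)/def2-SVP in the gas phase. With the other standard state, you have a 43.1 kcal/mol barrier above the reactant at its lowest located minimum, in free energy (low modes after Grimme, 1 M) at ωB97M-V/def2-TZVP//B3LYP-D3(BJ)/def2-SVP in the gas phase.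

You can also count these moves at the level of the geometries. For zero-point energy, going from electronic energy to electronic energy with zero-point energy at B3LYP-D3(BJ)/def2-SVP in the gas phase lowers the barrier, counted from the reactant at its lowest located minimum, by 1.6 kcal/mol. For enthalpy, going from electronic energy to enthalpy at B3LYP-D3(BJ)/def2-SVP in the gas phase lowers the barrier, counted from the reactant at its lowest located minimum, by 1.8 kcal/mol. For the free energies, going from electronic energy to free energy (harmonic, 1 atm) at B3LYP-D3(BJ)/def2-SVP in the gas phase moves the barrier, counted from the reactant at its lowest located minimum, by 0.9 kcal/mol, which counts as about the same. Once the low modes are treated your new way, going from electronic energy to free energy (low modes after Grimme, 1 atm) at B3LYP-D3(BJ)/def2-SVP in the gas phase lowers the barrier, counted from the reactant at its lowest located minimum, by 1.3 kcal/mol.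

Now hold the geometries still and change the level of theory. What do the four levels give? In the calculation, the barrier in electronic energy above the reactant at its lowest located minimum in the gas phase, always with the saddle point and the minima on both sides as optimised at B3LYP-D3(BJ)/def2-SVP, comes to 44.8 kcal/mol at B3LYP-D3(BJ)/def2-SVP, 43.7 kcal/mol at B3LYP-D3(BJ)/6-31G(d), 48.4 kcal/mol at M06-2X/def2-TZVP and 44.4 kcal/mol at ωB97M-V/def2-TZVP. Take the level of the geometries as your reference. Against it, going from B3LYP-D3(BJ)/def2-SVP to B3LYP-D3(BJ)/6-31G(d)//B3LYP-D3(BJ)/def2-SVP, in electronic energy in the gas phase, lowers the barrier, counted from the reactant at its lowest located minimum, by 1.1 kcal/mol. On the same reference, going from B3LYP-D3(BJ)/def2-SVP to M06-2X/def2-TZVP//B3LYP-D3(BJ)/def2-SVP, in electronic energy in the gas phase, raises the barrier, counted from the reactant at its lowest located minimum, by 3.6 kcal/mol.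

Where does the step lead? The step has a reaction energy of -18.4 kcal/mol between the minima at the two ends of the path, in electronic energy at ωB97M-V/def2-TZVP//B3LYP-D3(BJ)/def2-SVP in the gas phase. The same path also has a reaction energy of -20.3 kcal/mol between the minima at the two ends of the path, in electronic energy at B3LYP-D3(BJ)/def2-SVP in the gas phase.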